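`C[Si:5](C)(C)[N:9](c1cccc(F)c1)[CH:7]=[O:3]`

The bonds to be made and broken, Si5-O3 and Si5-N9, belong to this reaction: `C[Si:5](C)(C)[N:9](c1cccc(F)c1)[CH:7]=[O:3]>>C[Si:5](C)(C)[O:3]/[CH:7]=[N:9]/c1cccc(F)c1`. As drawn, from left to right, this step is a 1,3-shift of a silyl group from nitrogen to oxygen. The reactant is a formamide whose nitrogen, N9, carries three groups: the trimethylsilyl group through Si5, the formyl group through C7, and a fluorophenyl group. That aryl group is a benzene ring with its fluorine meta to the nitrogen. Si5 bears three methyl groups and, as its fourth neighbour, N9. C7 bears one hydrogen, N9 and O3, and the C7-O3 bond is drawn double. O3 is a terminal oxygen with C7 as its sole neighbour. The atoms Si5, N9, C7 and O3 thus make an open chain, with the silicon at one end and the oxygen at the other. Across the arrow, Si5-N9 breaks and Si5-O3 forms. Two further bonds change their order in the same step: N9-C7 rises to a double bond and C7-O3 drops to a single bond. The product is an imidate. What is new in it is the Si5-O3 bond and the double bond between N9 and C7: O3 now bridges Si5 and C7, N9 bears C7 and the aryl group, and C7 keeps its hydrogen. That double bond is drawn with O3 and the aryl group on opposite sides. The three methyl groups on Si5 and the fluorine on the ring stand in the same places on both sides of the arrow. Both barriers are electronic energies in the gas phase, counted from the reactant at its lowest located minimum, on geometries from B3LYP-D3(BJ)/def2-SVP. 20.0 kcal/mol at B3LYP-D3(BJ)/def2-SVP, 18.4 kcal/mol at ωB97M-V/def2-TZVP: this step's barrier moves by -1.6 kcal/mol between the two. That move has a median of -2.1 kcal/mol in its class (77 steps computed alike) and runs from -3.8 kcal/mol to -1.5 kcal/mol in eight of ten: this step lies inside that span. A next step of this class computed alike: its barrier at B3LYP-D3(BJ)/def2-SVP plus the class's median, give or take 1.7 kcal/mol, is what to expect at ωB97M-V/def2-TZVP: it held in eight of ten or more of these steps. Held against this step: the sum, 17.9 kcal/mol, lies 0.5 kcal/mol from the barrier at ωB97M-V/def2-TZVP, 18.4 kcal/mol: inside the allowance.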